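I start with the drawings and nothing else. Both members use the same dipole, `[CH2-:2]/[N+:7](C)=[CH:9]/C#N`. N7 carries a methyl group and sits between two carbons. C2 is a bare methylene end. C9 bears the cyano group. The partner is `[CH2:5]=[CH:3]C(=O)OC` in the methoxycarbonyl member and `[CH2:5]=[CH:3]C` in the methyl member. In each alkene, C5 is the plain methylene end and C3 bears the group that varies. I mark the new bonds: C9-C3 forms and C2-C5 forms. C3-C5 drops to a single bond, and so does N7-C9. The products are five-membered rings with one nitrogen. The change stands on C3, an atom that gains a bond. Everything else in the two reactions is identical.

What would that group do? The forecaster thought the ylide would act as a nucleophilic dipole attacking through C2. It reasoned that the ester would pull down the alkene's empty orbital and put a large coefficient on C5. It reasoned that the methyl group would raise that orbital and leave the alkene essentially unactivated. The forecaster expected the methoxycarbonyl member to have the lower barrier and guessed a size for the gap.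

The level is ωB97M-V/def2-TZVP//B3LYP-D3(BJ)/def2-SVP in the gas phase and the energies are given in electronic energy, unless something else is named; a barrier is counted from the separated molecules. On the direction of the effect, the blind forecast that the methoxycarbonyl member would have the lower barrier holds: the barrier in electronic energy above the separated molecules at ωB97M-V/def2-TZVP//B3LYP-D3(BJ)/def2-SVP in the gas phase for the methoxycarbonyl member, -5.8 kcal/mol, is lower than that for the methyl member, 3.1 kcal/mol. The blind forecast of 8.0 kcal/mol for the gap by which the methoxycarbonyl member would lie below the other, both barriers taken in electronic energy above the separated molecules at ωB97M-V/def2-TZVP//B3LYP-D3(BJ)/def2-SVP in the gas phase, came out 0.9 kcal/mol too small, which counts as a hit. I lay the two members side by side once more, and the barrier in electronic energy above the separated molecules at ωB97M-V/def2-TZVP//B3LYP-D3(BJ)/def2-SVP in the gas phase of the methoxycarbonyl member lies 8.9 kcal/mol below that of the methyl member.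

Now I open up each transition state. The bond orders are of Wiberg's kind, in the IAO basis and the charges are IAO charges, at B3LYP-D3(BJ)/def2-SVP. The transition state is early in both members. C9-C3 is the bond I ask about next, the one that C3 itself forms. The share of its change in bond order that C9-C3 has made at the transition state of the methoxycarbonyl member, 15%, is smaller than that at the transition state of the methyl member, 25%. I stay on the alkene and look at the atom carrying the group. The charge on C3 at the transition state of the methyl member, -0.13 e, is more positive than that at the transition state of the methoxycarbonyl member, -0.22 e. Now the other alkene carbon, the methylene end. The charge on C5 at the transition state of the methyl member, -0.32 e, is more negative than that at the transition state of the methoxycarbonyl member, -0.27 e. The dipole side comes next, along with the second new bond. The two members are about the same in the share of its change in bond order that C2-C5 has made, the charge on C9 and the charge on C2, all at the transition state. I note that and move to where the step ends. The reaction energy in electronic energy between the separate, relaxed molecules of the two sides at ωB97M-V/def2-TZVP//B3LYP-D3(BJ)/def2-SVP in the gas phase for the methyl member, -63.6 kcal/mol, and that for the methoxycarbonyl member, -64.3 kcal/mol, are about the same.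

Does the barrier go with the share of its change that C9-C3 has made?

In this pair the lower barrier in electronic energy above the separated molecules at ωB97M-V/def2-TZVP//B3LYP-D3(BJ)/def2-SVP in the gas phase goes with the smaller share of its change in bond order that C9-C3 has made at the transition state.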